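`F[C:10]1=[CH:8][CH2:7][CH:1]=[CH:11][CH2:3]1`

Fluorine sits on C10, and C10 is bonded to C3, one of the two carbons that give up a hydrogen; the other is C7, whose ring neighbours C8 and C1 each bear one hydrogen, as does C11, the second neighbour of C3: `F[C:10]1=[CH:8][CH2:7][CH:1]=[CH:11][CH2:3]1>>F[c:10]1[cH:8][cH:7][cH:1][cH:11][cH:3]1.[H][H]`. The step drawn here, read from left to right, is a loss of dihydrogen from a cyclohexa-1,4-diene to an arene. On the left stands one molecule, a six-membered carbon ring with double bonds at C8-C10 and C11-C1 and with C3 and C7 as its methylene carbons, each carrying a second hydrogen besides the one that leaves. On the right stand two molecules, fluorobenzene and dihydrogen. H7-H3 is the new bond. H7-C7 breaks and C3-H3 breaks. C7-C8, C7-C1, C10-C3 and C3-C11, drawn single on the left, gain double-bond character in the benzene ring. The energies are electronic, in the gas phase; both levels are run on one set of geometries, from B3LYP-D3(BJ)/def2-SVP; by reaction energy is meant the difference between the separate, relaxed molecules of the two sides. This step's reaction energy reads -1.4 kcal/mol at B3LYP/def2-SVP and -0.3 kcal/mol at B3LYP-D3(BJ)/def2-SVP; that is a shift of +1.1 kcal/mol. Within the class, over 117 counted steps, the shift has a median of +1.3 kcal/mol, eight of ten from +1.2 kcal/mol to +1.9 kcal/mol; this step is among those counted and lies under that span. As to a further step of the class, add 1.3 kcal/mol to its reaction energy at B3LYP/def2-SVP to estimate the one at B3LYP-D3(BJ)/def2-SVP, with a margin of 0.6 kcal/mol, that span's farthest reach from its median; the margin tells how well the one level can stand in for the other in this class, not how accurate either is. On this step: -1.4 kcal/mol plus 1.3 kcal/mol gives -0.1 kcal/mol; the value computed at B3LYP-D3(BJ)/def2-SVP is -0.3 kcal/mol; the difference, 0.2 kcal/mol, is inside the margin; since the margin is the span's longer side, a step beyond the end nearer the median can still lie inside it.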